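`C[C:5]1=[CH:4][C:6](=O)[C@@H:9]1C1CCC1`

Question: what does the reaction below do to the ketone on its left, how high is its barrier, and where along the path does its transition state lie?

The reactant holds two four-membered rings as drawn: the unsaturated ketone ring and the cyclobutyl ring. In the ketone ring C6 carries the carbonyl oxygen and is bonded to C4 and C9. C9 is the saturated ring carbon, and it bears one hydrogen and the cyclobutyl group. C5 stands next to C9, carries the methyl group and is double-bonded to C4, which bears one hydrogen. The reaction as drawn is `C[C:5]1=[CH:4][C:6](=O)[C@@H:9]1C1CCC1>>C/[C:5]([CH:4]=[C:6]=O)=[CH:9]\C1CCC1`.

As drawn, from left to right, this step is an electrocyclic ring opening of a cyclobutenone to a vinylketene.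

The right-hand side holds one ring, the cyclobutyl ring, and that ring is drawn the same on both sides. The chain of the product runs from C9 through C5 and C4 to C6, and C6 still carries its oxygen. The methyl group stays on C5 and the cyclobutyl group stays on C9, and each of C4 and C9 keeps its one hydrogen. C6-C9 breaks. C6-C4 rises to a double bond, C5-C9 rises to a double bond, and C4-C5 drops to a single bond.

From the structures one would expect a single concerted motion of the electrons of the ring and the carbonyl. It should pass one transition state, with no intermediate and no shoulder on the way. The forecaster reasoned that a strong carbon-carbon single bond had to be broken. It expected the cyclobutyl group on C9 to swing outward and to ease the barrier slightly. It guessed a value for the barrier from these points. The forecaster reasoned that the step would be mildly uphill. It pictured C6-C9 stretching and C9 turning at the transition state, so that point should lie midway along the path.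

The path itself comes from the calculation, and barriers are counted from the minimum at the reactant end of the path; unless something else is named they are given in electronic energy, in the gas phase, at B3LYP-D3(BJ)/def2-SVP. The bond orders are of Wiberg's kind, in the IAO basis and the charges are IAO charges.

On the climb there is C6-C9 to look at, the ring bond between the carbonyl carbon and C9. At 27% of the stretch of the path in which the bonds change the electronic energy at B3LYP-D3(BJ)/def2-SVP in the gas phase is 18.3 kcal/mol above the minimum at the reactant end of the path, with C6-C9 at 1.84 Å (bond order 0.74).

How far along the stretch does C6-C9 reach the middle of its change? C6-C9 reaches half of its change at 50% of the stretch of the path in which the bonds change.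

Where does the transition state lie, and how does C6-C9 stand there? The transition state comes at 55% of that stretch. At 55% of the stretch of the path in which the bonds change the electronic energy at B3LYP-D3(BJ)/def2-SVP in the gas phase is 26.3 kcal/mol above the minimum at the reactant end of the path, with C6-C9 at 2.11 Å (bond order 0.42). At 55% of that stretch the path is not yet at its end: the energy there lies 24.7 kcal/mol above the minimum at the product end of the path. The step has a 1.6 kcal/mol reaction energy in electronic energy between the minima at the two ends of the path at B3LYP-D3(BJ)/def2-SVP in the gas phase.

How high is that saddle point? The calculation finds a 26.3 kcal/mol barrier in electronic energy above the minimum at the reactant end of the path at B3LYP-D3(BJ)/def2-SVP in the gas phase. Beside it stands a 29.1 kcal/mol barrier in electronic energy above the minimum at the reactant end of the path at ωB97M-V/def2-TZVP//B3LYP-D3(BJ)/def2-SVP in the gas phase.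

Turning to the height of the climb, the blind forecast of 27.0 kcal/mol for the barrier in electronic energy above the minimum at the reactant end of the path at B3LYP-D3(BJ)/def2-SVP in the gas phase was 0.7 kcal/mol too high, which counts as a hit. For the place of the saddle point on the path, the blind forecast that the transition state would be central holds: judged by how far the bond changes have come, the transition state is central. The forecast that the path would run in one stage holds: the path runs in one stage.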